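Which groups sit on or next to the reacting atoms in `COC(=O)[C:2](C)=[N+:1]=[N-:3].COC[N:4]=[CH2:5]>>COC[N:4]1[N:3]=[N:1][C@:2](C)(C(=O)OC)[CH2:5]1`? In the diazo compound, C2 carries a methyl group and a methyl ester group, and the carbonyl carbon of that ester is bonded directly to C2. C2 is doubly bonded to N1, N1 is doubly bonded to N3, and the formal charges as drawn are positive on N1 and negative on N3. In the imine, N4 carries a methoxymethyl group, whose methylene carbon stands between N4 and the ether oxygen. C5 is a methylene end, with two hydrogens beside its double bond to N4. The step drawn here, read from left to right, is a 1,3-dipolar cycloaddition of a diazo compound to an imine.

Which bonds change between these atoms? Two bonds form. C2-C5 joins the substituted carbon of the diazo compound to the methylene end of the imine, and N3-N4 joins the terminal nitrogen of the diazo group to the imine nitrogen. C2-N1 drops to a single bond, and C5-N4 drops to a single bond. N1 and N3 are drawn with a double bond between them on both sides of the arrow, and the right-hand side carries no formal charges.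

What is new in the product? It holds a ring of five atoms, with N4, N3 and N1 in a row and with C2 and C5 closing the loop. C2 now bears four different groups: the methyl group, the ester group, N1 and C5. It is drawn with one configuration. N4 bears its methoxymethyl group alongside its two ring bonds.

Electronic energies in the gas phase, barriers from the separated molecules; both levels on geometries from B3LYP-D3(BJ)/def2-SVP. At M06-2X/def2-TZVP this step's barrier is 21.5 kcal/mol, at ωB97M-V/def2-TZVP 19.0 kcal/mol: a move by -2.5 kcal/mol. Its class, 54 steps computed alike, has a median of -1.8 kcal/mol for that change, with eight of ten from -2.4 kcal/mol to -0.9 kcal/mol: this step lies under the lower end of that span. For a next step of this class computed alike: add the class's median to the barrier at M06-2X/def2-TZVP and allow for 0.9 kcal/mol: in eight of ten or more of these steps the sum lay that near the barrier at ωB97M-V/def2-TZVP. For this step too the sum came within the allowance: 19.7 kcal/mol, 0.7 kcal/mol from its barrier at ωB97M-V/def2-TZVP; the allowance is the longer of the span's two sides, so a step beyond the span's nearer end can still lie within the allowance; with nothing added the two barriers lie 2.5 kcal/mol apart; this step is one of the 54 steps counted.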